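B: What does it take to close this open chain into a ring?

A: Start with the drawing: `C/[N:6]=[C:9](\C1CC1)[N-:5][N+:8]#[C:4]C1OCCO1>>C[n:6]1[c:9](C2CC2)[n:5][n:8][c:4]1C1OCCO1`.

The step drawn here, read from left to right, is a ring closure of an N-imidoyl nitrile imine to a 4H-1,2,4-triazole.

B: Which atoms meet, and what do they carry?

A: One new bond is drawn, C4-N6. C4 is the carbon at the end of the triple bond to N8, and it carries a dioxolane ring. N6 is doubly bonded to C9 and carries a methyl group. C9 also holds a cyclopropyl ring and a single bond to N5. N5 has the formal minus charge and N8 the formal plus. The product is drawn with a five-membered ring.

B: Does any bond break?

A: None is drawn as breaking. The others shift instead: C9-N6 drops to a single bond, and N5-C9 gains double-bond character. C4-N8 starts out triple and ends up as a ring bond.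

B: Then two things are open. How far apart are C4 and N6 at the transition state, and how far has each of these bonds moved by then?

A: For what comes next, by bond order is meant the Wiberg bond order in the IAO basis, by charge the IAO charge, at B3LYP-D3(BJ)/def2-SVP. The optimised saddle point shows C4-N6 measuring 2.51 Å at the transition state. The path ends with C4-N6 measuring 1.38 Å at the product end of the path.

B: And in bond order?

A: The calculation has C4-N6 with a bond order of 0.17 at the transition state, and C4-N6 has made 10% of its change in bond order.

B: What about the three bonds that shift?

A: At the saddle point they stand as N5-C9 with a bond order of 1.08, C4-N8 with a bond order of 2.16 and C9-N6 with a bond order of 1.75. Placed on the path, the transition state is early.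

B: What do the charges on the two closing atoms do on the way there?

A: The closing carbon shows a charge of -0.04 e on C4 at the reactant end of the path and a charge of 0.01 e on C4 at the transition state. The closing nitrogen shows a charge of -0.35 e on N6 at the reactant end of the path and a charge of -0.33 e on N6 at the transition state.

B: So how high is the crest?

A: For the energies, the level is ωB97M-V/def2-TZVP//B3LYP-D3(BJ)/def2-SVP in the gas phase, the energies are given in electronic energy and a barrier is counted from the reactant at its lowest located minimum, unless something else is named. Closing the ring costs a 6.0 kcal/mol barrier at ωB97M-V/def2-TZVP//B3LYP-D3(BJ)/def2-SVP in the gas phase, in electronic energy, above the reactant at its lowest located minimum.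

B: And where does the step end?

A: It ends at a reaction energy of -64.9 kcal/mol at ωB97M-V/def2-TZVP//B3LYP-D3(BJ)/def2-SVP in the gas phase, in electronic energy, between the reactant and the product, each at its lowest located minimum.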